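Start with what stands on the reacting atoms. The diene partner in all five reactions is the same bromofuran, `Br[c:3]1[cH:4][cH:5]o[cH:1]1`. Its ring has five atoms: one oxygen and four carbons. C1 and C5 are the two carbons bonded to that oxygen, and these are the ones that react. The bromine sits on C3, right next to C1, while C5 has only a hydrogen and C4 as neighbours besides the oxygen. The other partner is an alkene, `C[C:7](C=O)=[CH2:8]` in the formyl case. Its C8 is a plain methylene end with two hydrogens. Its C7 carries a methyl group and one further group, and that group is the only thing that varies.

Two bonds form: C5-C8 and C1-C7. The bare methylene end goes to the carbon beside oxygen on the far side from the bromine, and the substituted C7 goes to the carbon beside the bromine-bearing C3. At the transition state the reacting atoms form a ring of six atoms. In the product C4-C3 rises to a double bond, and C5-C4, C3-C1 and C8-C7 each drop to a single bond. The furan oxygen stays on both C1 and C5 and ends up as a one-atom bridge, as the full formyl reaction shows: `Br[c:3]1[cH:4][cH:5]o[cH:1]1.C[C:7](C=O)=[CH2:8]>>C[C@:7]1(C=O)[C@@H:1]2O[C@@H:5]([CH:4]=[C:3]2Br)[CH2:8]1`.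

The varied group is attached directly to a reacting carbon, so the five alkenes can be sorted by the atom that is bonded to C7. Three of them have a carbon there. In the formyl and acetyl alkenes, `[CH2:8]=[C:7](C)C=O` and `[CH2:8]=[C:7](C)C(C)=O`, that carbon has a doubly bonded oxygen, with a hydrogen in the first and a methyl in the second. In the cyano alkene, `[CH2:8]=[C:7](C)C#N`, it is triply bonded to nitrogen. The methylsulfonyl alkene, `[CH2:8]=[C:7](C)S(C)(=O)=O`, has a sulfur on C7, bearing two oxygens and a methyl. The nitro alkene, `[CH2:8]=[C:7](C)[N+](=O)[O-]`, has a nitrogen on C7, with a formal positive charge and two oxygens.

From the structures alone one would expect the varied group to decide the ranking. The forecaster reasoned that the furan would be a poor partner, so that the barrier would depend chiefly on how strongly the group on C7 activated the alkene. The forecaster judged that the nitro group would be the strongest acceptor of the set and would give the lowest barrier. The forecaster expected that the formyl group would come next, as a strong activator. The forecaster thought that the acetyl group would be slightly weaker, and that its extra methyl would press on the methyl on C7 and twist the group. The forecaster argued that the cyano group would be a distinctly weaker activator than a carbonyl group and would stand above acetyl. The forecaster reasoned that the methylsulfonyl group would have the highest barrier, and that a tetrahedral group would conjugate poorly and press on the furan ring.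

Time to turn to the calculation. What follows is electronic energy at ωB97M-V/def2-TZVP on geometries from B3LYP-D3(BJ)/def2-SVP in the gas phase wherever nothing else is named, with each barrier counted from the separated molecules. The blind forecast that the barriers would rise in the order the nitro member, the formyl member, the acetyl member, the cyano member and the methylsulfonyl member does not hold: in rising order of the barrier in electronic energy above the separated molecules at ωB97M-V/def2-TZVP//B3LYP-D3(BJ)/def2-SVP in the gas phase: the nitro member, 18.0 kcal/mol, and the methylsulfonyl member, 18.4 kcal/mol, about the same; the acetyl member, 19.8 kcal/mol; the formyl member, 21.2 kcal/mol, and the cyano member, 21.5 kcal/mol, about the same. The spread comes out as a range of 3.5 kcal/mol between the lowest and the highest value of the barrier in electronic energy above the separated molecules at ωB97M-V/def2-TZVP//B3LYP-D3(BJ)/def2-SVP in the gas phase in the series.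

Which other quantity moves from alkene to alkene along with these barriers? The overall energy of making the bridged product is the obvious place to look. In rising order of the reaction energy in electronic energy between the separate, relaxed molecules of the two sides at ωB97M-V/def2-TZVP//B3LYP-D3(BJ)/def2-SVP in the gas phase: the nitro member, -17.1 kcal/mol, and the methylsulfonyl member, -16.2 kcal/mol, about the same; the cyano member, -15.0 kcal/mol, and the acetyl member, -14.5 kcal/mol, about the same; the formyl member, -12.3 kcal/mol. Does the reaction energy go along with the barrier here?

Among the five members, in every pair that differs in both, the lower barrier in electronic energy above the separated molecules at ωB97M-V/def2-TZVP//B3LYP-D3(BJ)/def2-SVP in the gas phase goes with the lower reaction energy between the separate, relaxed molecules of the two sides; in one further pair the barrier differs though the reaction energy does not.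

Next come the two new bonds at the transition state, starting with the one on the carbon that bears the varied group. In rising order of the length of C1-C7 at the transition state: the methylsulfonyl member, 2.22 Å; the cyano member, 2.33 Å; the nitro member, 2.43 Å; the acetyl member, 2.54 Å; the formyl member, 2.62 Å. Does the C1-C7 distance go along with the barrier here?

Among the five members, in six of the eight pairs that differ in both, the lower barrier in electronic energy above the separated molecules at ωB97M-V/def2-TZVP//B3LYP-D3(BJ)/def2-SVP in the gas phase goes with the shorter C1-C7 distance at the transition state, in the other two with the longer.

The other new bond is C5-C8, at the methylene end. In rising order of the length of C5-C8 at the transition state: the formyl member, 1.88 Å, and the acetyl member, 1.89 Å, about the same; the nitro member, 1.93 Å; the cyano member, 1.99 Å; the methylsulfonyl member, 2.05 Å. And the C5-C8 distance beside the barrier?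

Among the five members, in five of the seven pairs that differ in both, the lower barrier in electronic energy above the separated molecules at ωB97M-V/def2-TZVP//B3LYP-D3(BJ)/def2-SVP in the gas phase goes with the longer C5-C8 distance at the transition state, in the other two with the shorter: the two do not go one way together; in one further pair the barrier differs though that distance does not.

A second yardstick for the same two bonds comes next. Bond orders are Wiberg bond orders in the IAO basis, at B3LYP-D3(BJ)/def2-SVP. Where a carbon of the group is bonded to C7, on average the two forming bonds stand at 41% of their change in bond order at the transition state of the formyl member, on average the two forming bonds stand at 42% of their change in bond order at the transition state of the acetyl member, and on average the two forming bonds stand at 44% of their change in bond order at the transition state of the cyano member. With sulfur or nitrogen on C7, on average the two forming bonds stand at 46% of their change in bond order at the transition state of the methylsulfonyl member, and on average the two forming bonds stand at 42% of their change in bond order at the transition state of the nitro member. Three of the members can also be read bond against bond. At the transition state of the formyl member, C5-C8 is further along than C1-C7, and at the transition state of the acetyl member, C5-C8 is further along than C1-C7. For the nitro group the reading is this: C5-C8 is further along than C1-C7 at the transition state of the nitro member.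

How evenly do the two bonds come along in each case? The optimised structures show a synchronicity of 0.54 at the transition state of the formyl member, a synchronicity of 0.61 at the transition state of the acetyl member and a synchronicity of 0.66 at the transition state of the nitro member. Beside these stand a synchronicity of 0.79 at the transition state of the cyano member and a synchronicity of 0.90 at the transition state of the methylsulfonyl member. As for the place of the saddle point on the path, the transition state is central in all five members.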